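Start with what the drawing shows. In `C/[CH:7]=[C:8](\O)[CH:6](C)[CH:4]=O` the carbon C8 carries a hydroxyl group and is doubly bonded to C7, which bears a methyl group and a hydrogen. On its other side C8 is singly bonded to C6, and C6 carries a methyl group and the formyl carbon C4. The product is `C[CH:7]([CH:4]=O)/[C:8](O)=[CH:6]\C`. There the formyl carbon sits on C7, and the double bond lies between C8 and C6. To get there, C7-C4 forms and C4-C6 breaks. The bond C8-C6 rises to a double bond, and C7-C8 drops to a single bond. The formyl group travels from one end of a three-carbon unit to the other, with the hydroxyl-bearing carbon in the middle. The reacting atoms C7, C8, C6 and C4 make a ring of four atoms at the transition state.

What would one expect from the structures alone? The forecaster reasoned that C7 should be the electron-rich end of the enol and C4 an electron-poor carbon. It reasoned that C7 would therefore reach for C4 as a nucleophile reaches for an electrophile. On that account it expected the making of the new bond to come along the path before the old bond gives way. The forecaster thought the two changes would still be one continuous motion, with no four-membered intermediate to rest in. The forecaster judged reactant and product to be near-twins, so the energy change should be close to nothing and the transition state should lie midway. As for the height, the forecaster argued that a four-centre carbon shift would normally be very costly. It expected the hydroxyl oxygen pushing and the aldehyde oxygen pulling to soften that cost considerably.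

Now to the computed path, and two conventions come with it. For the energies, the level is B3LYP-D3(BJ)/def2-SVP in the gas phase and the energies are given in electronic energy, unless something else is named; a barrier is counted from the minimum at the reactant end of the path. For the bonds, by bond order is meant the Wiberg bond order in the IAO basis.

The place to look on the way up is the pair of bonds at the formyl carbon, the one to C6 and the contact to C7. 25% into the stretch of the path in which the bonds change, the electronic energy at B3LYP-D3(BJ)/def2-SVP in the gas phase stands at 28.5 kcal/mol above the minimum at the reactant end of the path; C7-C4 is 2.28 Å long (bond order 0.16), C4-C6 is 1.69 Å long (0.83).

Next comes the top of the path. The calculation gives a barrier in electronic energy above the minimum at the reactant end of the path at B3LYP-D3(BJ)/def2-SVP in the gas phase that comes to 49.9 kcal/mol. A second energy on the same geometries shows a barrier in electronic energy above the minimum at the reactant end of the path at ωB97M-V/def2-TZVP//B3LYP-D3(BJ)/def2-SVP in the gas phase that comes to 52.7 kcal/mol. On the height, the blind forecast of 34.0 kcal/mol for the barrier in electronic energy above the minimum at the reactant end of the path at B3LYP-D3(BJ)/def2-SVP in the gas phase lies 15.9 kcal/mol under the calculated value.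

Where along the bond changes does this summit lie? The transition state comes at 52% of the stretch of the path in which the bonds change. The blind forecast that the transition state would be central holds: judged by how far the bond changes have come, the transition state is central.

How do the two bonds at C4 stand relative to each other there? In the optimised saddle point C4-C6 and C7-C4 are about equally far along at the transition state. As to the sequence, the blind forecast that C7-C4 would change before C4-C6 along the path stays open: the calculation does not settle it.

Then there is the question of whether the formyl group stops anywhere on its way across. Regarding the form of the path, the forecast that the path would run in one stage holds: the path runs in one stage.

What remains is the product end, where the same two distances at C4 are worth a look again. 99% into the stretch of the path in which the bonds change, the electronic energy at B3LYP-D3(BJ)/def2-SVP in the gas phase stands at 13.2 kcal/mol above the minimum at the reactant end of the path; C7-C4 is 1.57 Å long (bond order 0.92), C4-C6 is 2.54 Å long (0.08).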